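The bonds to be made and broken can be read from `Cl[C:9]1=[CH:8]C[CH:7]=[CH:5]1.COC(OC)/[CH:2]=[N:3]/C>>COC(OC)[C@H:2]1[C@@H:7]2C[C@@H:8]([C:9](Cl)=[CH:5]2)[N:3]1C`. C7-C2 and C8-N3 are the two new bonds, and each joins an end of the diene in the ring to an end of the carbon-nitrogen double bond. In the same step C2-N3 drops to a single bond, C7-C5 drops to a single bond, C9-C8 drops to a single bond and C5-C9 rises to a double bond. The step drawn here, read from left to right, is a hetero-Diels-Alder reaction of a diene with a heterodienophile.

The five-membered ring of `Cl[C:9]1=[CH:8]C[CH:7]=[CH:5]1` bears chlorine on C9, and a methylene group links C7 to C8, the two carbons that take up the new bonds. In `COC(OC)/[CH:2]=[N:3]/C` C2 carries the dimethoxymethyl group and N3 carries the methyl group. In `COC(OC)[C@H:2]1[C@@H:7]2C[C@@H:8]([C:9](Cl)=[CH:5]2)[N:3]1C` the methylene group bridges C7 and C8, a new six-membered ring runs through C2, N3, C8, C9, C5 and C7, and chlorine stays on C9.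

The saddle point and the minima on both sides were optimised at B3LYP-D3(BJ)/def2-SVP in the gas phase. At that saddle point the reacting atoms form a ring of six atoms, and its shape is endo. How high is the barrier at the level of the geometry, and what is the reaction energy there? How far do those numbers differ when the same structures are taken to other levels, and which way does each shift run?

Here the level is B3LYP-D3(BJ)/def2-SVP in the gas phase, energies are told in electronic energy and a barrier is measured from the separated molecules, save where something else is named. For the step as drawn, the calculation finds a barrier of 19.2 kcal/mol at B3LYP-D3(BJ)/def2-SVP in the gas phase, in electronic energy, above the separated molecules. Beside this barrier stands a reaction energy of -20.0 kcal/mol at B3LYP-D3(BJ)/def2-SVP in the gas phase, in electronic energy, between the separate, relaxed molecules of the two sides.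

Three further levels remain. The order here goes by the names: B3LYP/6-31G(d) comes next, then the two levels whose names begin alike, ωB97X-D/6-311+G(d,p) and ωB97M-V/def2-TZVP.

What does the next level make of this saddle point? A single point on those geometries returns a barrier of 30.6 kcal/mol at B3LYP/6-31G(d)//B3LYP-D3(BJ)/def2-SVP in the gas phase, in electronic energy, above the separated molecules. For the two sides it gives a reaction energy of -7.9 kcal/mol at B3LYP/6-31G(d)//B3LYP-D3(BJ)/def2-SVP in the gas phase, in electronic energy, between the separate, relaxed molecules of the two sides. From B3LYP-D3(BJ)/def2-SVP to B3LYP/6-31G(d)//B3LYP-D3(BJ)/def2-SVP the barrier, counted from the separated molecules, rises by 11.4 kcal/mol; both barriers are in electronic energy in the gas phase.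

The same questions go to the level with the diffuse-function basis set named in its plus sign. A single point on the same geometries returns a barrier of 24.9 kcal/mol at ωB97X-D/6-311+G(d,p)//B3LYP-D3(BJ)/def2-SVP in the gas phase, in electronic energy, above the separated molecules. For the two sides it gives a reaction energy of -21.1 kcal/mol at ωB97X-D/6-311+G(d,p)//B3LYP-D3(BJ)/def2-SVP in the gas phase, in electronic energy, between the separate, relaxed molecules of the two sides. From B3LYP-D3(BJ)/def2-SVP to ωB97X-D/6-311+G(d,p)//B3LYP-D3(BJ)/def2-SVP the barrier, counted from the separated molecules, rises by 5.7 kcal/mol; both barriers are in electronic energy in the gas phase.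

One level is left, and the structures stay as they were. A single point on those geometries returns a barrier of 24.3 kcal/mol at ωB97M-V/def2-TZVP//B3LYP-D3(BJ)/def2-SVP in the gas phase, in electronic energy, above the separated molecules. For the two sides it gives a reaction energy of -20.9 kcal/mol at ωB97M-V/def2-TZVP//B3LYP-D3(BJ)/def2-SVP in the gas phase, in electronic energy, between the separate, relaxed molecules of the two sides. From B3LYP-D3(BJ)/def2-SVP to ωB97M-V/def2-TZVP//B3LYP-D3(BJ)/def2-SVP the barrier, counted from the separated molecules, rises by 5.1 kcal/mol; both barriers are in electronic energy in the gas phase.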